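At the reactant end of the path every bond still stands as drawn in the carbene `CC(C)C[CH2:6][C:3][O:4]C`. The step as a whole is `CC(C)C[CH2:6][C:3][O:4]C>>CC(C)C/[CH:6]=[CH:3]/[O:4]C`. The step drawn here, read from left to right, is a 1,2-shift of hydrogen in a singlet carbene.

C3 is the carbene carbon: it has two neighbours, O4 and C6, and carries no hydrogen. O4 joins C3 to a methyl group, and this places a methoxy group directly on the carbene carbon. C6 is a methylene carbon next to C3. It carries two hydrogens, H6 and a second one that takes no part in the bond changes, and its remaining substituent is an isobutyl group. That group is attached to C6 through its own methylene carbon, and the branching carbon with its two methyl groups stands one atom beyond it.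

Setting the two drawings side by side gives the bond changes. H6 is bonded to C6 on the left and to C3 on the right. The H6-C3 bond forms, the H6-C6 bond breaks, and C6-C3 rises to a double bond. H6 thus passes between two atoms that are directly bonded at both ends of the path. The carbon chain stays intact, the methoxy group stays on C3, and the isobutyl group stays on C6.

The product is the enol ether `C[O:4]/[CH:3]=[CH:6]/CC(C)C`. In it C3 carries the former H6, O4 and C6, and C6 carries its remaining hydrogen, the isobutyl group and C3. Each carbon of the double bond therefore bears one hydrogen and one substituent, and as drawn the methoxy group and the isobutyl group stand on opposite sides of that double bond. Reactant and product are neutral isomers, both open chains with no formal charges. Where, between these two structures, does the saddle point lie?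

Energies are electronic, at B3LYP-D3(BJ)/def2-SVP in the gas phase, counted from the minimum at the reactant end of the path; how far a bond has come means the share made of its change in Wiberg bond order between the path's two ends. The barrier comes to 19.7 kcal/mol, the reaction energy to -51.7 kcal/mol. At the saddle point H6-C3 measures 1.31 Å (bond order 0.47) and H6-C6 measures 1.34 Å (bond order 0.44). There the two forming and breaking bonds have come 50% of their way on the mean; in its class, 74 steps computed alike, the median is 48% and eight of ten lie between 38% and 52%: this step lies inside that span. These steps split at their median reaction energy, -53.6 kcal/mol: the more downhill half has its saddle points at a median of 44%, the other half at 51%: in this class the bonds have come less far at the saddle points of the more downhill steps; this step is of the less downhill half. Three classes, computed alike and ordered by their median reaction energies, each with that median and, behind it, the median of how far the bonds have come at its saddle points: this step's class, 74 steps: -53.6 kcal/mol, 48%; a four-centre beta-elimination of a 2-substituted ethylsilane, 33 steps: -6.3 kcal/mol, 54%; a loss of dinitrogen from a 2,5-disubstituted tetrazole to a nitrile imine, 215 steps: +18.9 kcal/mol, 68%. A next step of this step's class has 10 points to allow for around the class's median: eight of ten or more of its steps keep within that; less far the more downhill that next step is.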